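`C[CH:6](C)[C:4](C)(C)[N+:3](C)(C)[O-:2]`

The carbon C4 of the amine oxide `C[CH:6](C)[C:4](C)([CH3:1])[N+:3](C)(C)[O-:2]` carries the positively charged nitrogen N3, two methyl groups and an isopropyl group. The nitrogen N3 bears two further methyl groups and the negatively charged oxygen O2. The methine carbon of the isopropyl group, labelled C6, is bonded directly to C4 and bears the single hydrogen H6. One of the two methyl groups on C4 is labelled C1, and H1 is one of its three hydrogens. Two kinds of hydrogen therefore stand one carbon away from C4, and O2 can take either of them.

The methine hydrogen path is `C[CH:6](C)[C:4](C)(C)[N+:3](C)(C)[O-:2]>>C[C:6](C)=[C:4](C)C.C[N:3](C)[OH:2]`. There H6-O2 forms, H6-C6 breaks, C4-N3 breaks, and C6-C4 rises to a double bond. Its alkene is `CC(C)=C(C)C`, with two methyl groups on each end of the double bond. The methyl hydrogen path is `CC(C)[C@@:4](C)([CH3:1])[N+:3](C)(C)[O-:2]>>CC(C)[C:4](C)=[CH2:1].C[N:3](C)[OH:2]`. There H1-O2 forms, H1-C1 breaks, C4-N3 breaks, and C1-C4 rises to a double bond. Its alkene is `C=C(C)C(C)C`, with a methylene end. The second product of both paths is `CN(C)O`.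

The forecaster expected that the tetrasubstituted alkene of the methine path would pull toward H6. It reasoned that the compact transition state would force the groups on C4 and C6 toward eclipsing. The methyl groups on those two carbons would have to come into one plane, and that penalty should be paid at the transition state. It argued that the relief of the finished alkene would come too late to help much. The forecaster thought that the groups on C4 would eclipse nothing beyond hydrogen on the methyl path. It also reasoned that the methine path would first have to rotate the isopropyl group out of the lowest reactant form. The forecaster judged that this penalty would outweigh the advantage of the alkene. The forecaster expected that the methyl hydrogen path would have the lower barrier, and it guessed a size for the gap.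

Barriers are counted from the reactant at its lowest located minimum; unless something else is named they are given in electronic energy, in the gas phase, at ωB97M-V/def2-TZVP//B3LYP-D3(BJ)/def2-SVP. The blind forecast that the methyl hydrogen path would have the lower barrier holds: the barrier in electronic energy above the reactant at its lowest located minimum at ωB97M-V/def2-TZVP//B3LYP-D3(BJ)/def2-SVP in the gas phase on the methine hydrogen path, 24.5 kcal/mol, is higher than that on the methyl hydrogen path, 23.4 kcal/mol. As to the size of the gap, the blind forecast of 2.0 kcal/mol for the gap by which the methyl hydrogen path would lie below the other, both barriers taken in electronic energy above the reactant at its lowest located minimum at ωB97M-V/def2-TZVP//B3LYP-D3(BJ)/def2-SVP in the gas phase, came out 0.9 kcal/mol too large, which counts as a hit. Between the two saddle points, the barrier in electronic energy above the reactant at its lowest located minimum at ωB97M-V/def2-TZVP//B3LYP-D3(BJ)/def2-SVP in the gas phase of the methine hydrogen path lies 1.1 kcal/mol above that of the methyl hydrogen path. At ωB97M-V/def2-TZVP, the methyl hydrogen path is favoured over the methine hydrogen path, of the paths computed. Some of the levels tried name the other path.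

What do the two transition states share, and where do they part? Charges are IAO charges and bond orders are Wiberg bond orders in the IAO basis, at B3LYP-D3(BJ)/def2-SVP. The transition state is central in both paths. For the transfer of H1, H1-O2 has covered 39% of the way to its product bond order at the transition state of the methyl hydrogen path, and H1-C1 has covered 40% of the way to its product bond order. H1-C1 and H1-O2 are about equally far along at the transition state of the methyl hydrogen path. C4-N3 is further along than H1-O2 at the transition state of the methyl hydrogen path, and C4-N3 is further along than H1-C1 at the transition state of the methyl hydrogen path. Turning to H6, H6-O2 has covered 40% of the way to its product bond order at the transition state of the methine hydrogen path, and H6-C6 has covered 41% of the way to its product bond order. At the transition state of the methine hydrogen path, H6-C6 and H6-O2 are about equally far along. The two paths are about the same in the share of its change in bond order that C4-N3 has made, the charge on C4, the charge on N3 and the charge on O2, all at the transition state.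

The two saddle points part at the carbon that gives up its hydrogen. The calculation has C1 with a charge of -0.44 e at the transition state of the methyl hydrogen path, beside C6 with a charge of -0.13 e at the transition state of the methine hydrogen path. The hydrogen in transit appears as H1 with a charge of 0.23 e at the transition state of the methyl hydrogen path, beside H6 with a charge of 0.23 e at the transition state of the methine hydrogen path.

Two further comparisons remain, one on the products and one on the level of the geometries. For the two sides of each reaction, the reaction energy in electronic energy between the separate, relaxed molecules of the two sides at ωB97M-V/def2-TZVP//B3LYP-D3(BJ)/def2-SVP in the gas phase on the methyl hydrogen path, 0.0 kcal/mol, and that on the methine hydrogen path, -0.5 kcal/mol, are about the same. At the level of the geometries, the barrier in electronic energy above the reactant at its lowest located minimum at B3LYP-D3(BJ)/def2-SVP in the gas phase on the methyl hydrogen path, 14.2 kcal/mol, and that on the methine hydrogen path, 13.9 kcal/mol, are about the same.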